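I start with the two molecules as drawn: `CC(C)C=[C:5]=[O:3].O=[C:7]=[CH:8]C(F)(F)F>>CC(C)/C=[C:5]1\[O:3][C:7](=O)[C@H:8]1C(F)(F)F`. On the left stand two ketenes. In the first, C5 sits in the middle of the chain, with a double bond to O3 on one side and a double bond to a carbon on the other. That neighbouring carbon carries one hydrogen and the isopropyl group. So the isopropyl group stands one atom away from C5, and O3 is the end of the chain. In the second ketene, C7 holds the middle position, with a double bond to an unlabelled oxygen and a double bond to C8. C8 carries one hydrogen and, directly, the trifluoromethyl group.

On the right stands one molecule. The ring in it has four atoms. I walk round it: C5, O3, C7, C8, and back to C5. C5 keeps its double bond to the carbon with the isopropyl group, and that double bond now lies outside the ring. C7 keeps its double bond to the unlabelled oxygen, with O3 as its neighbour in the ring. C8 still holds its hydrogen and the trifluoromethyl group, and it is drawn as a stereocentre.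

Now I count the changes. Two bonds form: C8-C5 and C7-O3. C8-C7 drops to a single bond. C5-O3 drops to a single bond.

As drawn, from left to right, this step is a [2+2] cycloaddition of two ketenes to a 4-alkylidene beta-lactone (the diketene type).

Three things are open for me. Where on the path does the transition state lie? How high is the barrier to it? And do C8-C5 and C7-O3 change together, or one after the other? I take them as the path brings them.

Before any energy, I fix my terms: barriers are counted from the complex of the two partners; unless something else is named they are given in electronic energy, in the gas phase, at B3LYP-D3(BJ)/def2-SVP. By bond order is meant the Wiberg bond order in the IAO basis.

I begin low on the path and look at the two pairs of atoms that have to bond, C8 with C5 and C7 with O3. 3% into the stretch of the path in which the bonds change, the electronic energy at B3LYP-D3(BJ)/def2-SVP in the gas phase stands at 16.3 kcal/mol above the complex of the two partners; C8-C5 is 2.35 Å long (bond order 0.10), C7-O3 is 2.61 Å long (0.02).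

Now I look for the highest point. The transition state lies at 40% of the stretch of the path in which the bonds change. Judged by how far the bond changes have come, the transition state is early. In the calculation, the climb to the transition state comes out as a 30.3 kcal/mol barrier in electronic energy above the complex of the two partners at B3LYP-D3(BJ)/def2-SVP in the gas phase. Right beside it stands a 30.0 kcal/mol barrier in electronic energy above the complex of the two partners at ωB97M-V/def2-TZVP//B3LYP-D3(BJ)/def2-SVP in the gas phase.

I have the height. Now the two new bonds: which one moves first? Along the path C8-C5 changes before C7-O3.

I commit to that and look at the same two pairs of atoms once more, past the top. 51% into the stretch of the path in which the bonds change, the electronic energy at B3LYP-D3(BJ)/def2-SVP in the gas phase stands at 27.1 kcal/mol above the complex of the two partners; C8-C5 is 1.67 Å long (bond order 0.75), C7-O3 is 2.14 Å long (0.31). At 51% of that stretch the path is not yet at its end: the energy there lies 50.8 kcal/mol above the minimum at the product end of the path. The whole step carries a -23.7 kcal/mol reaction energy in electronic energy between the minima at the two ends of the path at B3LYP-D3(BJ)/def2-SVP in the gas phase.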